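In `C[C:7]1([C:6](N)=[CH2:5])O[CH:9]1O` a three-membered ring joins C7, an oxygen atom and C9. C7 carries a methyl group and the carbon C6; C9 carries a hydroxyl group and one hydrogen. C6 bears an amino group and is drawn with a double bond to the terminal methylene carbon C5. The second reactant is the hydrogen molecule, `[H][H]`, made of Ha and Hb. The product `C/[C:7](O[CH2:9]O)=[C:6](/N)[CH3:5]` has no ring. Reading one drawing against the other gives the changes. Ha-Hb breaks and C9-C7 breaks. C9-Ha forms, which leaves C9 as a methylene carbon between the ether oxygen and the hydroxyl group. C5-Hb forms, which turns C5 into a methyl group. C5-C6 drops to a single bond, and C7-C6 rises to a double bond that carries the amino group at one end and the ether oxygen at the other. The atoms C9, Ha, Hb, C5, C6 and C7 are thus all involved, and at the saddle point the reacting atoms form a ring of six atoms. The saddle point and the minima on both sides of it were optimised at B3LYP-D3(BJ)/def2-SVP in the gas phase; every other level enters as a single point on those geometries. How high is the barrier for a step that splits the hydrogen molecule and opens the ring through its carbon-carbon bond? How far does the number depend on the level that is named with it? One convention comes before the energies: unless something else is named, an energy here is an electronic energy at B3LYP-D3(BJ)/def2-SVP in the gas phase, and a barrier is counted from the separated molecules. At the geometry's own level the step has a 57.7 kcal/mol barrier in electronic energy above the separated molecules at B3LYP-D3(BJ)/def2-SVP in the gas phase. What does the dispersion term contribute to this number? With that term left out, the calculation finds a 61.5 kcal/mol barrier in electronic energy above the separated molecules at B3LYP/def2-SVP//B3LYP-D3(BJ)/def2-SVP in the gas phase, and at B3LYP-D3(BJ)/def2-SVP, in electronic energy, the D3(BJ) dispersion term lowers the barrier, counted from the separated molecules, by 3.8 kcal/mol. Next come the two levels with the triple-zeta basis set. The single points with the Minnesota functional yield a 65.5 kcal/mol barrier in electronic energy above the separated molecules at M06-2X/def2-TZVP//B3LYP-D3(BJ)/def2-SVP in the gas phase. Set against the level of the geometry, in electronic energy in the gas phase, the change from B3LYP-D3(BJ)/def2-SVP to M06-2X/def2-TZVP//B3LYP-D3(BJ)/def2-SVP raises the barrier, counted from the separated molecules, by 7.8 kcal/mol. The range-separated level of the set comes out with a 64.8 kcal/mol barrier in electronic energy above the separated molecules at ωB97M-V/def2-TZVP//B3LYP-D3(BJ)/def2-SVP in the gas phase. For this level, in electronic energy in the gas phase, the change from B3LYP-D3(BJ)/def2-SVP to ωB97M-V/def2-TZVP//B3LYP-D3(BJ)/def2-SVP raises the barrier, counted from the separated molecules, by 7.1 kcal/mol.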